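Bonds to make and break in `CCC[C:8]#[N+:1][S-:4].c1coc([CH:6]=[CH2:2])c1>>CCC[C:8]1=[N:1][S:4][C@@H:6](c2ccco2)[CH2:2]1`: C8-C2 forms, S4-C6 forms, C2-C6 drops to a single bond, and C8-N1, drawn triple on the left, is double on the right.

The step drawn here, read from left to right, is a 1,3-dipolar cycloaddition of a nitrile sulfide to an alkene.

No pair of atoms bonded on the left stands apart on the right. The first molecule is the nitrile sulfide: a straight propyl chain on C8, then N1 with a formal plus, then S4 with a formal minus. The second molecule is vinylfuran, a furan ring with a vinyl group on the ring carbon next to the oxygen. In that vinyl group, C6 is the carbon attached to the furan ring and carries one hydrogen, and C2 is the methylene end with two hydrogens.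

The product is one neutral molecule with no formal charges, built on a five-membered ring of C8, N1, S4, C6 and C2. In it, C8 carries the propyl chain, and C2 is a ring methylene between C8 and C6. S4 has two neighbours, N1 and C6. C6 carries the furan ring and one hydrogen. C6 is a stereocentre, drawn as one configuration.

The energies are electronic, in the gas phase; one set of geometries, optimised at B3LYP-D3(BJ)/def2-SVP, serves both levels; reaction energies are differences between the separate, relaxed molecules of the two sides.

This step's reaction energy reads -39.9 kcal/mol at B3LYP-D3(BJ)/def2-SVP and -47.5 kcal/mol at ωB97M-V/def2-TZVP, a shift of -7.6 kcal/mol.

In this class, with 792 steps counted, the shift has its median at -7.6 kcal/mol; -9.4 kcal/mol to -6.3 kcal/mol holds eight of ten; this step is among those counted and lies inside that span.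

Given a further step of the class, take 7.6 kcal/mol off its reaction energy at B3LYP-D3(BJ)/def2-SVP to estimate the one at ωB97M-V/def2-TZVP, usually to within 1.8 kcal/mol, as far as that span reaches from the median; it is the shift's spread that the margin measures: how near either level comes to the true value is another matter.

On this step -39.9 kcal/mol less 7.6 kcal/mol gives -47.5 kcal/mol, which is the value computed at ωB97M-V/def2-TZVP to the tenth.

How often such an estimate holds was counted on some computed cases of the class; for further cases it may hold less often.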